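Two carbonyl compounds and one hydrogen to hand over. The forecaster thought of a four-membered ring at once. I retell that reasoning, and then I check it.

I begin with what is drawn. The reactants are `C[CH:9]=O` and `N[CH:1]=[O:3]`. The product is one molecule, `C[C:9](=O)[O:3][CH2:1]N`. I read off the changes. C9-H9 breaks. H9-C1 forms. C9-O3 forms. C1-O3 drops to a single bond. The reacting atoms are C9, H9, C1 and O3, so they close a ring of four atoms at the saddle point.

Now the forecaster's argument. The forecaster pictured the hydrogen bridging two carbons in a nearly square arrangement. It reasoned that orbital overlap would be poor in such a ring, and that the arrangement would be costly. The forecaster argued that the amino group donates into its carbonyl, so that C1 should be a reluctant acceptor for the hydrogen. It thought that the same donation should make O3 a better nucleophile toward C9, which it expected to compensate in part. With no catalyst and no polar medium, the forecaster expected a high barrier. The forecaster judged that the step should be close to thermoneutral. The forecaster inferred that the transition state should therefore be central. It expected the breaking C9-H9 bond to be stretched beyond a normal length. It expected the forming C9-O3 bond to be still long.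

That is the forecast. I commit to it as stated and turn to the calculation.

The RGD1 data set reports no path followed from this saddle point at a DFT level; it assigned the saddle point to this reaction with a trained classifier. The saddle point and the energies are the set's: electronic energies at B3LYP-D3/TZVP in the gas phase, each side as the set optimised it, each molecule on its own. Ours, at B3LYP-D3(BJ)/def2-SVP on the set's geometries, are the bond orders (Wiberg, IAO basis) and the IAO charges.

Geometry comes next. How long are the three forming and breaking bonds in the ring? The calculation gives 1.47 Å for H9-C1 and 1.68 Å for C9-O3 and 1.38 Å for C9-H9 at the transition state.

Next I ask for the bond orders. The calculation gives C9-H9 with a bond order of 0.44, and C1-O3 with a bond order of 1.15. On the two new bonds: the bond order of H9-C1 at the transition state, 0.38, is smaller than that of C9-O3, 0.55.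

How much of its change has each bond made? For the hydrogen's new bond, H9-C1 has made 40% of its change in bond order at the transition state. For the carbon-oxygen bond, C9-O3 has made 50% of its change in bond order. For the bond that breaks, C9-H9 has made 52% of its change in bond order. I also want one figure for the ring: on average the three forming and breaking bonds stand at 47% of their change in bond order.

What does the hydrogen carry? The calculation gives 0.00 e on H9. Its two carbon neighbours show 0.42 e on C9 and 0.25 e on C1. The oxygen shows -0.49 e on O3.

Now the energies. How high is the ring? The calculation gives a barrier above the separate reactants that comes to 51.3 kcal/mol. What about the product side? The calculation gives a -13.0 kcal/mol reaction energy. At this level it puts the step further downhill from the separate reactants than the forecaster's guess of close to thermoneutral. For the way back it gives a reverse barrier above the product that comes to 64.3 kcal/mol.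

I have what I need. I go through the items one by one.

On the breaking bond: the blind forecast of 1.35 Å for C9-H9 at the transition state was 0.03 Å too short, which counts as a hit.

On the new carbon-oxygen bond: the forecast of 1.85 Å for C9-O3 was 0.17 Å too long.

On the position of the saddle point: the blind forecast that the transition state would be central holds: the transition state is central.

On the height: the blind forecast of 42.0 kcal/mol for the barrier was 9.3 kcal/mol too low.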